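Look at the two reactants with me, `C[C:4](=O)[OH:1]` and `C[C@@H:7]1O[C:2]1=O`, and at the single product, `C[C:4](=O)[C@H:7](C)O[C:2](=O)[OH:1]`. What was the forecaster's first thought on seeing them? The forecaster pictured the four reacting atoms O1, C2, C7 and C4 closed into a cramped cycle. It reasoned that an exchange of saturated bonds in so tight an arrangement should be costly, since the orbitals could not align for all four changes at once.

Before we go on, read the changes off the drawings yourself. C7-C4 forms and C2-O1 forms. C7-C2 breaks, and so does C4-O1. In the second reactant C7, C2 and an oxygen make a ring of three atoms, and in the product that ring is gone.

What did the forecaster set against the cost? The forecaster argued that the small ring should make C7-C2 easier to loosen than an ordinary carbon-carbon bond. It thought that the carbonyl at C2 would help that carbon take up O1, and that C4 could receive what the breaking ring bond releases at C7. On the other side, the forecaster judged the acyl-oxygen bond C4-O1 to be strong, and it expected that bond to be largely undone while C7-C4 was only partly made. From this the forecaster concluded that the barrier would be high. For the geometry, it expected both breaking bonds to be stretched but not gone, with C7-C2 expected to be the longer of the two. The forming bonds should be partial to a like degree, so the forecaster expected a transition state balanced between the two sides.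

The saddle point and the energies are the RGD1 data set's: electronic energies at B3LYP-D3/TZVP in the gas phase, each side as the set optimised it, each molecule on its own. The set assigned the saddle point to this reaction with a trained classifier and reports no path followed from it at a DFT level. Bond orders (Wiberg, IAO basis) and IAO charges are ours, at B3LYP-D3(BJ)/def2-SVP on the set's geometries.

Now to the saddle point, where the reacting atoms form a ring of four atoms. How long is the ring bond of the lactone there? The optimised structure has C7-C2 at 1.71 Å at the transition state. On that length, the forecast of 2.00 Å for C7-C2 is 0.29 Å longer than the calculated value. And the acyl-oxygen bond of the acid? You find C4-O1 at 1.78 Å. The forecast of 1.80 Å for C4-O1 is 0.02 Å longer than the calculated value and counts as a hit. But the guess that C7-C2 would be the longer breaking bond does not hold. The two forming contacts come out as C7-C4 at 2.40 Å and C2-O1 at 1.57 Å.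

Lengths are one view of this picture, and bond orders are another. How far has each bond changed? Among the forming bonds, C7-C4 stands at 22% of its change in bond order, and C2-O1 stands at 61% of its change in bond order. The forming bonds are thus less evenly advanced than the forecaster expected. Among the breaking bonds, C7-C2 stands at 43% of its change in bond order, and C4-O1 stands at 58% of its change in bond order. Comparing the two bonds at O1, at the transition state, C2-O1 and C4-O1 are about equally far along. For the whole ring, the four forming and breaking bonds have made 46% of their change in bond order on average at the transition state, and the analysis assigns a synchronicity of 0.80 at the transition state. As to where the saddle point stands between the two sides, the blind forecast that the transition state would be central holds: the saddle point is central.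

Only now do we ask about energies. What does the product side look like? The calculation gives a -38.2 kcal/mol reaction energy. For the way back you have a reverse barrier above the product that comes to 97.8 kcal/mol. And how high is the forward climb? Computed, it is a barrier above the separate reactants that comes to 59.6 kcal/mol. Set beside that number, the blind forecast of 50.0 kcal/mol for the barrier lies 9.6 kcal/mol under the calculated value.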